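`C[Si](C)(C)[C-:4]([CH:5]=[CH2:1])[N+:2](C)=[CH2:3]>>C[Si](C)(C)[C:4]1=[CH:5][CH2:1][CH2:3][N:2]1C`

`C[N+:2]([C-:4](c1ccccc1)[CH:5]=[CH2:1])=[CH2:3]>>C[N:2]1[C:4](c2ccccc2)=[CH:5][CH2:1][CH2:3]1`

Read from left to right, both reactions drawn here are of one class: each is a 1,5-electrocyclisation of a C-vinyl azomethine ylide.

The single change between the two structures is the group on C4: the trimethylsilyl member carries a trimethylsilyl group there, attached through silicon, and the phenyl member carries a phenyl ring, attached through one of its ring carbons. Every other atom is common to both. Each reactant is an open chain running C3, N2, C4, C5, C1, with a methylene end at each terminus. N2 bears a methyl group and the formal positive charge and is drawn double-bonded to C3. C4 bears the formal negative charge and is joined to N2 and C5, and C5 is drawn double-bonded to C1, which makes C5 and C1 a vinyl group. In both members C3-C1 forms, and no bond breaks. N2-C3 drops to a single bond, C5-C1 drops to a single bond, and C4-C5 rises to a double bond. The changed group sits on C4, an atom of the chain that is neither end of the new bond; C4 stands two bonds from C1 through C5 and two bonds from C3 through N2. Each product is a five-membered ring that holds one nitrogen with a methyl group and one carbon-carbon double bond, and the changed group stands on the ring carbon that is bonded to nitrogen and carries that double bond.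

The geometries come from the gas phase for both media; no lower barrier is named where the two lie within 1.0 kcal/mol; either member's barrier starts from the reactant at its lowest located minimum; electronic energy and the level B3LYP-D3(BJ)/def2-SVP apply to every barrier here.

In the gas phase, the trimethylsilyl member has a barrier of 9.2 kcal/mol and the phenyl member one of 10.5 kcal/mol, a gap of 1.3 kcal/mol with the trimethylsilyl member as the lower.

In a conductor-like polarizable continuum model of acetonitrile the barrier is 9.9 kcal/mol for the trimethylsilyl member and 10.5 kcal/mol for the phenyl member: the two lie 0.6 kcal/mol apart, too close to call.

Set against the gas phase, the conductor-like model of acetonitrile moves the trimethylsilyl member's barrier by +0.7 kcal/mol and the phenyl member's by 0.0 kcal/mol; the phenyl member's barrier less the trimethylsilyl member's makes a gap of +1.3 kcal/mol before the change and of +0.6 kcal/mol after, a move of 0.7 kcal/mol.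

Across 141 counted pairs of 99 reactions in this class, a gap moves by 0.3 kcal/mol in the median where a barrier moves by 0.3 kcal/mol (sizes alone), and by 0.9 kcal/mol or less in eight pairs of ten; where the gap is called in the gas phase, in 72 pairs, the order holds in the conductor-like model of acetonitrile in 54, turns in none and is too close to call in 18; the count takes in this pair too.

When a further pair of the class is taken up, take the gap in the gas phase as the estimate of the gap in the conductor-like model of acetonitrile, usually to within 0.9 kcal/mol; a barrier by itself moves by 0.3 kcal/mol in the median, no further than a gap (0.3 kcal/mol); these numbers are on the change of medium alone, not on how true the continuum model is.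

The gap of this pair moves by 0.7 kcal/mol, which lies within the 0.9 kcal/mol that covers eight cases of ten; and the order that is called in the gas phase cannot be called in the conductor-like model of acetonitrile.

How often such an estimate holds was counted on some computed cases of the class; for further cases it may hold less often.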